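Problem as set: the amide `CCNC(C)=O` splits into the imine `[H]/N=C\C` and the aldehyde `CC=O`, written with labels as `C[C:7](=O)[NH:2][CH2:1]C>>[H]/[N:2]=[CH:1]\C.C[CH:7]=O`. How high is the barrier, and what is the reaction energy? The convention for the answer comes next. The RGD1 data set gives the saddle point and the energies: electronic energies at B3LYP-D3/TZVP in the gas phase, each side as the set optimised it, each molecule on its own. Ours, on the set's geometries, are the bond orders (Wiberg, IAO basis) and the IAO charges, at B3LYP-D3(BJ)/def2-SVP. The set assigned the saddle point to this reaction with a trained classifier, and it reports no path followed from it at a DFT level.

Solution. Reading the structures: in the reactant H1 sits on C1, C1 is bonded to N2, and N2 is bonded to the carbonyl carbon C7. In the products the former H1 sits on C7, and N2 and C7 belong to different molecules. So C7-H1 forms, C1-H1 breaks, N2-C7 breaks, and C1-N2 rises to a double bond. The reacting atoms C1, N2, C7 and H1 form a ring of four atoms at the transition state.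

What to anticipate without numbers? The forecaster reasoned that a four-centre arrangement of this kind is electronically unfavourable and should cost a great deal. It reasoned that the nitrogen lone pair would have to turn towards C1, which should add to the cost. The forecaster thought that hydride character of H1 and support of C1 by nitrogen and methyl would help somewhat. For the geometry, the forecaster pictured an acyl fragment largely detached from nitrogen, so N2-C7 should be strongly stretched. H1 was expected to bridge C1 and C7, with C7-H1 partly formed.

Now the energies. The climb comes out as a barrier of 85.2 kcal/mol above the reactant. On that height, the blind forecast of 88.0 kcal/mol for the barrier lies 2.8 kcal/mol over the calculated value. Between the two sides the calculation finds a reaction energy of 36.3 kcal/mol. The back reaction has a reverse barrier of 48.9 kcal/mol above the separate products.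

Next, the ring geometry. The optimised saddle point shows lengths of 1.29 Å for C7-H1 and 1.53 Å for C1-H1 and 1.78 Å for N2-C7 at the transition state. For the new bond to hydrogen, the forecast of 1.45 Å for C7-H1 is 0.16 Å longer than the calculated value. The forecast of 2.10 Å for N2-C7 is 0.32 Å longer than the calculated value. How far have these two bonds changed? C7-H1 and N2-C7 are about equally far along at the transition state.

The answer: a barrier of 85.2 kcal/mol above the reactant at B3LYP-D3/TZVP; a reaction energy of 36.3 kcal/mol at B3LYP-D3/TZVP.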